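Two bonds have to be made in the step `C=C/[CH:2]=[N+:3](/C)[O-:8].CN(C)C(=O)[C:4]#[N:9]>>C=C[C@@H:2]1[N:3](C)[O:8][C:4](C(=O)N(C)C)=[N:9]1`: C2-N9 and O8-C4. No bond is drawn as breaking outright.

As drawn, from left to right, this step is a 1,3-dipolar cycloaddition of a nitrone to a nitrile.

In `C=C/[CH:2]=[N+:3](/C)[O-:8]`, C2 carries the vinyl group and is doubly bonded to N3. N3 carries a methyl group and O8, with a formal positive charge on N3 and a formal negative charge on O8. C2, N3 and O8 thus make a chain of three atoms, and its two ends, C2 and O8, are the atoms that take up the new bonds. In `CN(C)C(=O)[C:4]#[N:9]`, C4 is triply bonded to N9 and carries the dimethylamide group through that group's carbonyl carbon. C4 and N9 are the two atoms of the cyano group. C2 of the one partner meets N9 of the other, and O8 of the one meets C4 of the other.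

The product `C=C[C@H:2]1[N:9]=[C:4](C(=O)N(C)C)[O:8][N:3]1C` holds a five-membered ring. Going round it, the atoms run C2, N3, O8, C4, N9, and back to C2. In this drawing, C2-N3 drops to a single bond, N9-C4 is a double bond, and N3-O8 is a single bond, as it is in the drawing of the reactant. The product is drawn with formal charges on neither N3 nor O8. C2 keeps the vinyl group, and C4 keeps the dimethylamide group.

Two conventions come in here. What follows is electronic energy at B3LYP-D3(BJ)/def2-SVP in the gas phase wherever nothing else is named, with each barrier counted from the complex of the two partners. By bond order is meant the Wiberg bond order in the IAO basis.

The path runs in one stage. The atoms to look at along it are C2 with N9, and O8 with C4. 23% into the stretch of the path in which the bonds change, the electronic energy at B3LYP-D3(BJ)/def2-SVP in the gas phase stands at 14.7 kcal/mol above the complex of the two partners; C2-N9 is 2.35 Å long (bond order 0.12), O8-C4 is 2.17 Å long (0.16).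

Where does the transition state lie on this stretch? The transition state comes at 53% of the stretch of the path in which the bonds change.

How far have the bond changes come there? Judged by how far the bond changes have come at the transition state, 43% on average (under 40% early, over 60% late), the transition state is central; the per cent of the stretch says where it lies on the way, which is another measure.

The same four atoms, C2, N9, O8 and C4, are the ones to read at that place. 53% into the stretch of the path in which the bonds change, the electronic energy at B3LYP-D3(BJ)/def2-SVP in the gas phase stands at 23.9 kcal/mol above the complex of the two partners; C2-N9 is 2.04 Å long (bond order 0.40), O8-C4 is 1.80 Å long (0.49).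

The point at 53% of that stretch is not the path's end: its energy stands 29.1 kcal/mol above the minimum at the product end of the path. The step has a reaction energy of -5.2 kcal/mol in electronic energy between the minima at the two ends of the path at B3LYP-D3(BJ)/def2-SVP in the gas phase.

How high is the climb in this step? The calculation gives a barrier of 23.9 kcal/mol in electronic energy above the complex of the two partners at B3LYP-D3(BJ)/def2-SVP in the gas phase. Beside it stands a barrier of 22.5 kcal/mol in electronic energy above the complex of the two partners at ωB97M-V/def2-TZVP//B3LYP-D3(BJ)/def2-SVP in the gas phase.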